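Which bonds have to be made and broken, and between which labelled atoms, can be read from the reaction as drawn: `C1C[N+:3]([O-:5])=[CH:9]C1.Fc1ccc([C:6](c2ccccc2)=[S:4])cc1>>Fc1ccc([C@@:6]2(c3ccccc3)[O:5][N:3]3CCC[C@H:9]3[S:4]2)cc1`. The step drawn here, read from left to right, is a 1,3-dipolar cycloaddition of a nitrone to a thiocarbonyl group. The other way round in which these two partners could join is not computed here, so this calculation says nothing on which way round is preferred.

Two bonds form: C9-S4 and O5-C6. C9-N3 drops to a single bond, and S4-C6 drops to a single bond. On the left stand two separate molecules. The nitrone is a ring of five atoms, made up of N3, C9 and three methylene carbons. N3 carries a formal positive charge and bears O5, which carries a formal negative charge. C9 bears one hydrogen and is the ring carbon double-bonded to N3. The second molecule is a diaryl thioketone. Its C6 is double-bonded to S4 and bears two aryl groups: a plain phenyl ring and a phenyl ring with fluorine para to C6. On the right stands one neutral bicyclic molecule. Its new ring of five atoms contains O5, C6, S4, C9 and N3, and it shares N3 and C9 with the ring of the nitrone. In this orientation the oxygen of the nitrone is joined to the thiocarbonyl carbon, and the sulfur is joined to the nitrone carbon. C6 bears O5, S4 and both aryl groups. C9 bears N3, S4, a methylene carbon and its hydrogen. Both C6 and C9 are stereocentres in the product, each with a configuration specified in the drawing.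

Reaction energies are differences between the separate, relaxed molecules of the two sides; one set of geometries, optimised at B3LYP-D3(BJ)/def2-SVP, serves both levels; the comparison is of electronic energies in the gas phase. This step's reaction energy reads -7.8 kcal/mol at B3LYP/def2-SVP and -19.6 kcal/mol at B3LYP-D3(BJ)/def2-SVP: the reaction energy shifts by -11.8 kcal/mol. For this class (40 counted steps), the shift has a median of -7.9 kcal/mol, eight of ten from -9.8 kcal/mol to -6.5 kcal/mol; this step is not among those counted; it lies under that span. On a further step of the class, the reaction energy at B3LYP-D3(BJ)/def2-SVP is estimated as the one at B3LYP/def2-SVP less 7.9 kcal/mol, with a margin of 1.9 kcal/mol, as far as that span reaches from the median; it is the shift's spread that the margin measures: how near either level comes to the true value is another matter. Worked on this step, -7.8 kcal/mol less 7.9 kcal/mol makes -15.7 kcal/mol; the value computed at B3LYP-D3(BJ)/def2-SVP is -19.6 kcal/mol, a gap of 3.9 kcal/mol, outside the margin.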